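The forecaster reasoned from this drawing alone: `c1c2[c:9]([O-:5])noc2cc(c1)CCc1n[nH]nn1.C[CH2:6][Br:8]>>c1c(CCc2n[nH]nn2)ccc2c1on[c:9]2[O:5][CH2:6]C.[Br-:8]`. It pictured O5 attacking C6 from the side opposite Br8, with bromide leaving. What happens here is an SN2 attack on an alkyl halide by an aryloxide. In the drawing O5 bears the formal negative charge and is bonded to C9, and Br8 is bonded to C6.

What has to be known before any height can be named? First, how strong a nucleophile would this anion be? The forecaster judged the anion stabilized, with its charge shared between O5, the ring nitrogen and the fused ring system, but it was mistaken about the last, since resonance places the charge only on O5 and that nitrogen. It expected a weaker base than a simple phenoxide. What would the attraction between the partners do? The forecaster argued that it would give no help, since the climb would begin inside that well. The methyl group on C6 should add to the barrier. The forecaster thought the remote tetrazole side chain would have a small net effect. From these points it reasoned toward one figure for the barrier.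

What should the transition state look like? The forecaster expected a balanced transition state, since it judged the anion stabilized and bromide a good leaving group. It reasoned that C6-Br8 should be stretched and that O5-C6 should lie beyond its final length. It guessed one length for each bond.

Each of these claims needs a number behind it. The origin of geometries and energies is a neural network potential, OrbMol v2. Barriers start from the complex of the two partners, as gas-phase free energy (Grimme's treatment of low modes, 298 K, 1 atm), if nothing else is said. How high is the climb? The step comes out with a barrier of 12.7 kcal/mol. The blind forecast of 19.0 kcal/mol for the barrier ended up 6.3 kcal/mol too high. A single initial conformer lies behind the barrier.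

Next, what does the saddle point look like? The computed structure shows an angle O5-C6-Br8 of 165° at the transition state. The charges and the Wiberg bond orders are from GFN2-xTB. How far have the bonds changed? The calculation gives a bond order of 0.28 for O5-C6 at the transition state, a bond order of 0.53 for C6-Br8 and a bond order of 1.33 for O5-C9. And the charge? The substrate has given up charge at the saddle point, and the bromoethane has taken up charge at the saddle point.

That leaves the two distances, each of which can be checked on its own. The product has O5-C6 measuring 1.45 Å in the path's last minimum, and the saddle point shows an O5-C6 length of 2.12 Å at the transition state. The guess of 1.97 Å for O5-C6 lay 0.15 Å too short. The reactant has a C6-Br8 distance of 1.99 Å at the start of the path, and the saddle point shows C6-Br8 at 2.41 Å at the saddle point. The forecast of 2.40 Å for C6-Br8 came out 0.01 Å too short. The potential was trained to match ωB97M-V/def2-TZVPD.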